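Before any number is trusted, what do the drawings themselves commit us to? The reaction as drawn is `[CH:5]#[CH:6].C[O:3][CH:8](C)[CH3:7]>>C[CH:8]=[CH2:7].C[O:3][CH:6]=[CH2:5]`. In the ether `C[O:3][CH:8](C)[CH3:7]`, O3 carries a methyl group and is joined to C8. C8 also carries a methyl group, and its other carbon neighbour is C7, a methyl carbon that bears H7. The other partner, `[CH:5]#[CH:6]`, is a bare triple bond between C5 and C6, with only hydrogen on those two carbons.

Which bonds have to change? The two new species are `C[CH:8]=[CH2:7]` and `C[O:3][CH:6]=[CH2:5]`. O3 with its methyl group ends up on C6, and H7 ends up on C5. C7 and C8 stay joined and keep the methyl group of C8. So H7-C5 and O3-C6 form, while C7-H7 and C8-O3 break. C8-C7 rises to a double bond, and C6-C5 drops to a double bond. At the transition state the reacting atoms form a ring of six atoms: C7, H7, C5, C6, O3 and C8.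

From the structures alone, what would one expect? The forecaster reasoned that an unsubstituted triple bond would be a poor acceptor for hydrogen and oxygen alike. The C8-O3 bond should be strong and lack any leaving-group help, and the hydrogen on C7 should have no adjacent pi system to weaken it. The forecaster thought the methyl group on C8 would offer only mild help. Every one of these features should count against a low barrier. The forecaster reasoned that the bonds lost and gained would balance, so the transition state should lie near the middle of the path. The forecaster expected C7-H7 to change before O3-C6. The light hydrogen should move readily, while the carbon-oxygen bond should resist cleavage until the new carbon-carbon pi bond had developed. The path would run in a single stage through one transition state.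

Each of those claims can be tested, provided the terms are fixed first. Barriers are counted from the complex of the two partners; unless something else is named they are given in electronic energy, in the gas phase, at B3LYP-D3(BJ)/def2-SVP. By bond order is meant the Wiberg bond order in the IAO basis, by charge the IAO charge.

Which numbers describe the four bonds that involve H7 and O3, at a point near the start of the stretch in which they change? At 1% of the stretch of the path in which the bonds change the electronic energy at B3LYP-D3(BJ)/def2-SVP in the gas phase is 42.3 kcal/mol above the complex of the two partners, with H7-C5 at 2.32 Å (bond order 0.01), O3-C6 at 1.96 Å (0.18), C7-H7 at 1.09 Å (0.94), C8-O3 at 1.46 Å (0.90).

The next place to inspect is the summit of the path. Where does the transition state lie? The transition state lies at 67% of the stretch of the path in which the bonds change. How high does it stand, and what do the same four bonds look like there? At 67% of the stretch of the path in which the bonds change the electronic energy at B3LYP-D3(BJ)/def2-SVP in the gas phase is 74.5 kcal/mol above the complex of the two partners, with H7-C5 at 1.84 Å (bond order 0.13), O3-C6 at 1.41 Å (0.95), C7-H7 at 1.19 Å (0.70), C8-O3 at 2.15 Å (0.30). The point at 67% of that stretch is not the path's end: its energy stands 91.4 kcal/mol above the minimum at the product end of the path. The step has a -16.9 kcal/mol reaction energy in electronic energy between the minima at the two ends of the path at B3LYP-D3(BJ)/def2-SVP in the gas phase.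

What height does the climb reach when it is stated as a barrier? In the calculation the climb comes out as a barrier of 74.5 kcal/mol in electronic energy above the complex of the two partners at B3LYP-D3(BJ)/def2-SVP in the gas phase. Beside it stands a barrier of 81.9 kcal/mol in electronic energy above the complex of the two partners at ωB97M-V/def2-TZVP//B3LYP-D3(BJ)/def2-SVP in the gas phase. On the height of the climb, the blind forecast of 53.0 kcal/mol for the barrier in electronic energy above the complex of the two partners at B3LYP-D3(BJ)/def2-SVP in the gas phase came out 21.5 kcal/mol too low.

How do the bonds stand against one another at the summit? At the transition state, C8-O3 is less advanced than O3-C6, and C8-O3 is further along than C7-H7 at the transition state. The blind forecast that the transition state would be central holds: judged by how far the bond changes have come, the transition state is central.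

Do the bonds change together or one after the other? A fair test needs a single mark for every bond, and the mark used here is the point at which each has gone through half of its change. O3-C6 reaches half of its change at 29% of the stretch of the path in which the bonds change, and C8-O3 reaches half of its change at 50% of that stretch. Then C7-H7 reaches half of its change at 82% of that stretch, and H7-C5 reaches half of its change at 88% of that stretch. Concerning the sequence, the blind forecast that C7-H7 would change before O3-C6 along the path does not hold: along the path O3-C6 changes before C7-H7. The forecast that the path would run in one stage holds: along the path the bonds change in one stage.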